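`F[C:8]([O:1][CH2:2][C:4]#[CH:7])=[CH2:5]`

In the step as drawn you have a fluorine on C8 and a terminal alkyne on C2: `F[C:8]([O:1][CH2:2][C:4]#[CH:7])=[CH2:5]>>F[C:8](=[O:1])[CH2:5][CH:7]=[C:4]=[CH2:2]`. The step drawn here, read from left to right, is a propargyl Claisen-type [3,3]-sigmatropic rearrangement to an allene. What is the molecule on the left? It is an ether: O1 joins a fluorinated vinyl group, with C5 as its methylene end, to a propargyl group, with C2 as its methylene carbon and C7 as its alkyne end, which bears one hydrogen. And the molecule on the right? It is an acyl fluoride, with C8 as the carbonyl carbon, and its chain ends in an allene running through C7, C4 and C2. Which bonds are new, and which are gone? C5-C7 forms, a new carbon-carbon bond between the two ends of the chain, and O1-C2 breaks. What else does the drawing show? C8-O1 rises to a double bond, C2-C4 rises to a double bond, and C5-C8 drops to a single bond. C4-C7 is a triple bond on the left and a double bond on the right. At the transition state, the reacting atoms form a ring of six. The class is one in which one molecule becomes another; each reaction energy is the difference between the reactant and the product, each at its lowest located minimum: what the product side has, less what the reactant side has; energies, geometries and harmonic frequencies alike come from B3LYP-D3(BJ)/def2-SVP, gas phase. In electronic energy the reaction energy is -39.9 kcal/mol, with zero-point energy -40.2 kcal/mol: this step's correction comes to -0.3 kcal/mol. Every vibration keeps some energy even at absolute zero, its zero-point energy; no molecule is gained or lost here, so the correction reflects stiffer or softer vibrations, not more or fewer of them. Leaving the class aside and counting all 14,077 computed steps in which one molecule becomes another, none larger than 26 non-hydrogen atoms, the median correction is 0.0 kcal/mol, four in five from -0.9 kcal/mol to +1.8 kcal/mol; where no class is known, nothing is added to the electronic reaction energy; keep a margin of 1.8 kcal/mol. For the 197 steps counted in this class alone the correction has a median of -0.9 kcal/mol and spans -1.2 kcal/mol to -0.3 kcal/mol in four cases of five; this step's own correction lies at the upper end of that range. With the class known, take 0.9 kcal/mol off a further step's electronic reaction energy to get the one with zero-point energy, with a margin of 0.6 kcal/mol, as far as that range reaches from the median; neither margin says how accurate a reaction energy is at this level: each measures the spread of the correction. This step by the coarser rule: -39.9 kcal/mol unchanged, against -40.2 kcal/mol from the calculation, a gap of 0.3 kcal/mol, inside that rule's margin of 1.8 kcal/mol. The class's rule, worked likewise: -39.9 kcal/mol less 0.9 kcal/mol gives -40.8 kcal/mol, 0.6 kcal/mol from the computed -40.2 kcal/mol, inside the class's margin of 0.6 kcal/mol; on this step the rule by the count of molecules is the closer of the two.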